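How high is the barrier of this step, and how far does the number differ from one level of theory to another?

Let us begin with the drawing: `c1ccc([C:10](/[CH:6]=[CH:7]\[CH:4]=[CH2:8])=[CH:11]/[CH:1]=[CH2:3])cc1>>c1ccc([C:10]2=[CH:6]/[CH:7]=[CH:4]\[CH2:8][CH2:3]/[CH:1]=[CH:11]\2)cc1`. The two atoms that meet, C8 and C3, are the methylene ends of the chain, and neither carries any group. The phenyl group sits on C10, an inner carbon of the chain, with C6 and C11 as its neighbours in the chain. C8-C3 forms. C8-C4, C7-C6, C10-C11 and C1-C3 drop to single bonds, while C4-C7, C6-C10 and C11-C1 rise to double bonds. The drawn product has a ring of eight carbons, with the phenyl group on C10.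

The step drawn here, read from left to right, is an 8 pi electrocyclic ring closure of an octatetraene. The barrier is counted from the lowest conformer of the tetraene; the reactant end of the computed path is a coiled form of the chain that lies above that conformer, so a height counted from that end is smaller and is not the barrier of the reaction.

The saddle point and the minima on both sides were optimised at B3LYP-D3(BJ)/def2-SVP, and every other level is a single point on those geometries. How high is the barrier at each level? And how far does each single point stand from the geometry's own level?

Unless something else is named, barriers are counted from the reactant at its lowest located minimum and given in electronic energy, in the gas phase, at B3LYP-D3(BJ)/def2-SVP. The geometry's own level gives a 12.6 kcal/mol barrier in electronic energy above the reactant at its lowest located minimum at B3LYP-D3(BJ)/def2-SVP in the gas phase. Now to the single points, one by one. The first yields a 14.4 kcal/mol barrier in electronic energy above the reactant at its lowest located minimum at B3LYP/6-31G(d)//B3LYP-D3(BJ)/def2-SVP in the gas phase. The second comes out at a 13.8 kcal/mol barrier in electronic energy above the reactant at its lowest located minimum at B3LYP-D3(BJ)/def2-TZVP//B3LYP-D3(BJ)/def2-SVP in the gas phase. The third has a 15.8 kcal/mol barrier in electronic energy above the reactant at its lowest located minimum at ωB97X-D/6-311+G(d,p)//B3LYP-D3(BJ)/def2-SVP in the gas phase. The fourth arrives at a 16.1 kcal/mol barrier in electronic energy above the reactant at its lowest located minimum at ωB97X-D/def2-TZVP//B3LYP-D3(BJ)/def2-SVP in the gas phase.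

What about the energy of the whole step? The geometry's own level gives a reaction energy of -14.1 kcal/mol in electronic energy between the reactant and the product, each at its lowest located minimum at B3LYP-D3(BJ)/def2-SVP in the gas phase. Taking the single points in the same order, the calculation has a reaction energy of -12.5 kcal/mol in electronic energy between the reactant and the product, each at its lowest located minimum at B3LYP/6-31G(d)//B3LYP-D3(BJ)/def2-SVP in the gas phase. The next entry is a reaction energy of -10.6 kcal/mol in electronic energy between the reactant and the product, each at its lowest located minimum at B3LYP-D3(BJ)/def2-TZVP//B3LYP-D3(BJ)/def2-SVP in the gas phase. Then comes a reaction energy of -16.7 kcal/mol in electronic energy between the reactant and the product, each at its lowest located minimum at ωB97X-D/6-311+G(d,p)//B3LYP-D3(BJ)/def2-SVP in the gas phase. The series closes with a reaction energy of -16.3 kcal/mol in electronic energy between the reactant and the product, each at its lowest located minimum at ωB97X-D/def2-TZVP//B3LYP-D3(BJ)/def2-SVP in the gas phase.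

Now back to the barrier, for the second question, again in the same order. With B3LYP-D3(BJ)/def2-SVP as the reference, B3LYP/6-31G(d)//B3LYP-D3(BJ)/def2-SVP gives a barrier, counted from the reactant at its lowest located minimum, that is 1.8 kcal/mol higher, in electronic energy in the gas phase. Next, with B3LYP-D3(BJ)/def2-SVP as the reference, B3LYP-D3(BJ)/def2-TZVP//B3LYP-D3(BJ)/def2-SVP gives a barrier, counted from the reactant at its lowest located minimum, that is 1.2 kcal/mol higher, in electronic energy in the gas phase. For the third single point, with B3LYP-D3(BJ)/def2-SVP as the reference, ωB97X-D/6-311+G(d,p)//B3LYP-D3(BJ)/def2-SVP gives a barrier, counted from the reactant at its lowest located minimum, that is 3.2 kcal/mol higher, in electronic energy in the gas phase. And for the fourth, with B3LYP-D3(BJ)/def2-SVP as the reference, ωB97X-D/def2-TZVP//B3LYP-D3(BJ)/def2-SVP gives a barrier, counted from the reactant at its lowest located minimum, that is 3.5 kcal/mol higher, in electronic energy in the gas phase.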